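Look at `N[O:2][C:4](=O)C[C:9](=O)[CH:1]=O` with me, and start where the forecaster started. On seeing the structures the forecaster thought of a four-centre exchange. What has to happen? C9-C1 breaks and C4-O2 breaks, while C1-O2 forms and C4-C9 forms. The formyl carbon C1 leaves the ketone carbon C9 and ends up on the ester oxygen O2. The ester carbon C4 lets go of O2 and bonds to C9. The products are `O=[C:4]1C[C:9]1=O` and `N[O:2][CH:1]=O`, and the first of them is a three-membered ring that carries two neighbouring carbonyl groups.

How did the reasoning go from there? The forecaster pictured the four reacting atoms as a single quadrilateral in which all four bonds would change in one motion. It reasoned that the substituents would offer no polar way of splitting the exchange into charged steps. It thought that no cyclic array of electrons of a suitable size would be there to ease the exchange. The forecaster judged the small ring with its two trigonal carbons to be an unfavourable product, and it expected the product side to lie well above the reactant. From that the forecaster inferred that the saddle point should look like the products. The new bond C1-O2 was expected to be largely made there, and the forecaster pictured C9-C1 as well stretched. For the height of the climb the forecaster argued that such an exchange should cost about what a homolysis would cost.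

Now to the calculation, geometry at the start. Where do the two bonds that break begin? The optimised reactant has C9-C1 measuring 1.54 Å at the reactant end of the path and C4-O2 measuring 1.36 Å. Take the migrating carbon at the saddle point, where the reacting atoms form a ring of four atoms. The optimised saddle point has C9-C1 measuring 2.09 Å at the transition state. On this distance, the forecast of 2.05 Å for C9-C1 came out 0.04 Å too short, which counts as a hit. What about the bond that C1 makes to oxygen? The same structure shows C1-O2 measuring 1.52 Å, and once the path has run to its end you find C1-O2 measuring 1.35 Å at the product end of the path. The blind forecast of 1.70 Å for C1-O2 at the transition state came out 0.18 Å too long. The other side of the quadrilateral completes the picture with C4-C9 measuring 1.86 Å and C4-O2 measuring 1.98 Å.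

Lengths are one way to follow a bond, and bond orders are another. A word on definitions: bond orders are Wiberg bond orders in the IAO basis and charges are IAO charges, at B3LYP-D3(BJ)/def2-SVP. How far has each bond come at the saddle point? For the two forming bonds, C1-O2 has made 68% of its change in bond order at the transition state, and C4-C9 has made 40% of its change in bond order. For the two breaking bonds, C4-O2 has made 75% of its change in bond order, and C9-C1 has made 62% of its change in bond order. Where does the ring closure stand among these? C1-O2 is further along than C4-C9 at the transition state, and at the transition state, C4-O2 is further along than C4-C9. Over the whole quadrilateral, on average the four forming and breaking bonds stand at 61% of their change in bond order at the transition state. That brings you to the position of the saddle point on the path: the blind forecast that the transition state would be late holds: the saddle point is late.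

What remains is the energy, and you need a convention for it: unless something else is named, an energy here is an electronic energy at ωB97M-V/def2-TZVP on geometries from B3LYP-D3(BJ)/def2-SVP in the gas phase, and a barrier is counted from the minimum at the reactant end of the path. Between its two ends the step comes with a 54.7 kcal/mol reaction energy in electronic energy between the minima at the two ends of the path at ωB97M-V/def2-TZVP//B3LYP-D3(BJ)/def2-SVP in the gas phase. And how high is the saddle point? The calculation finds a barrier of 94.3 kcal/mol in electronic energy above the minimum at the reactant end of the path at ωB97M-V/def2-TZVP//B3LYP-D3(BJ)/def2-SVP in the gas phase. As for the height, the blind forecast of 65.0 kcal/mol for the barrier in electronic energy above the minimum at the reactant end of the path at ωB97M-V/def2-TZVP//B3LYP-D3(BJ)/def2-SVP in the gas phase came out 29.3 kcal/mol too low.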